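The question is how high the barrier of the step `C[C:10](=[O:8])[C:1](c1ccncc1)=[C:6]=[O:9].C1C[C:3](=[O:4])C1>>C[C:10]1=[C:1](c2ccncc2)[C:6](=[O:9])[O:4][C:3]2(CCC2)[O:8]1` lies and what its transition state looks like. The forecaster could see the structures, the bonds that change, the level and the medium, and it could see no number of the calculation.

The step drawn here, read from left to right, is a [4+2] cycloaddition of an alpha-oxoketene with a carbonyl compound to a 1,3-dioxin-4-one. Partner A is `C[C:10](=[O:8])[C:1](=[C:6]=[O:9])c1ccncc1`, which bears C1, C6, O8, O9 and C10, and partner B is `[O:4]=[C:3]1CCC1`, which bears C3 and O4. Two bonds form, O8-C3 and C6-O4. In the same step C10-C1 rises to a double bond, while O8-C10, C1-C6 and C3-O4 each drops to a single bond. The product `CC1=C(c2ccncc2)C(=O)OC2(CCC2)O1` carries a six-membered ring that shares one carbon with a four-membered ring.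

The forecaster reasoned that the ketene carbon C6 would be strongly electrophilic and that O4 would be the natural nucleophile. C6-O4 should therefore be well formed at the saddle point. The forecaster expected O8-C3 to stay long there, since C3 would become strongly electrophilic only once electron density had been pushed from O4 into the ketene. The forecaster reasoned that the pyridyl group on C1 would help the ketene accept the oxygen. It reasoned that the four-membered ring would ease the change of C3 to a tetrahedral carbon, which should take something off the barrier. The forecaster thought that a ketone would be a much weaker partner than an aldehyde, which should put the barrier back up. The forecaster reasoned that trading a cumulated double bond and a carbonyl pi bond for two sigma bonds would release energy. It concluded that the transition state should be early.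

Now to the calculation. For all that comes next, the level is B3LYP-D3(BJ)/def2-TZVP//B3LYP-D3(BJ)/def2-SVP in the gas phase and the energies are given in enthalpy, unless something else is named; a barrier is counted from the separated molecules. The step as a whole carries a -20.2 kcal/mol reaction energy in enthalpy between the separate, relaxed molecules of the two sides at B3LYP-D3(BJ)/def2-TZVP//B3LYP-D3(BJ)/def2-SVP in the gas phase. The climb to the saddle point comes out as a barrier in enthalpy above the separated molecules at B3LYP-D3(BJ)/def2-TZVP//B3LYP-D3(BJ)/def2-SVP in the gas phase that comes to 5.6 kcal/mol. The blind forecast of 20.0 kcal/mol for the barrier in enthalpy above the separated molecules at B3LYP-D3(BJ)/def2-TZVP//B3LYP-D3(BJ)/def2-SVP in the gas phase came out 14.4 kcal/mol too high.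

Getting there requires 18.2 kcal/mol of electronic energy to distort partner A into its transition-state shape at B3LYP-D3(BJ)/def2-SVP in the gas phase. Partner B requires 1.7 kcal/mol of electronic energy to distort partner B into its transition-state shape at B3LYP-D3(BJ)/def2-SVP in the gas phase. Opposite these stands an electronic interaction energy of -19.5 kcal/mol between the two distorted partners at the transition state at B3LYP-D3(BJ)/def2-SVP in the gas phase. In the frontier orbitals, the gap from the HOMO of partner B to the LUMO of partner A at B3LYP-D3(BJ)/def2-SVP, 4.8 eV, is smaller than the gap from the HOMO of partner A to the LUMO of partner B at B3LYP-D3(BJ)/def2-SVP, 6.2 eV.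

The geometry comes next. The optimised saddle point has an O8-C3 distance of 2.31 Å at the transition state. The forecast of 2.35 Å for O8-C3 came out 0.04 Å too long, which counts as a hit. The other new bond comes in with a C6-O4 distance of 1.98 Å. For this bond, the forecast of 1.80 Å for C6-O4 came out 0.18 Å too short. For comparison, the two bonds reach an O8-C3 distance of 1.42 Å at the product end of the path and a C6-O4 distance of 1.37 Å.

The bond orders are of Wiberg's kind, in the IAO basis and the charges are IAO charges, at B3LYP-D3(BJ)/def2-SVP. The saddle point carries O8-C3 with a bond order of 0.10 at the transition state and C6-O4 with a bond order of 0.28. Around the ring it shows C10-C1 with a bond order of 1.14, C1-C6 with a bond order of 1.42 and C3-O4 with a bond order of 1.70. O8-C3 has made 11% of its change in bond order, and C6-O4 has made 28% of its change in bond order. On average the two forming bonds stand at 19% of their change in bond order. The blind forecast that the transition state would be early holds: this is an early transition state. B3LYP-D3(BJ)/def2-TZVP puts this step's reaction energy too high: on the same geometries ωB97M-V/def2-TZVP gives -27.7 kcal/mol in enthalpy.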